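In `CO[C:5](=[CH2:3])[CH:4](C)[C:2](=O)[NH2:8]>>CO/[C:5]([CH3:3])=[CH:4]\C.O=[C:2]=[NH:8]`, C5 carries a methoxy group and a double bond to the methylene end C3; C4, next to it, carries a methyl group and one hydrogen; and C2 is the carbonyl carbon of a primary amide, whose nitrogen N8 bears two hydrogens, one of them H8. The class of this step gathers steps that start from one molecule, drawn from two public data sets and recomputed alike, in each of which, as here, a carbon-hydrogen bond forms, a carbon-carbon bond breaks, a hydrogen-nitrogen bond breaks, a carbon-carbon single bond becomes a double bond, a carbon-nitrogen single bond becomes a double bond and a carbon-carbon double bond becomes a single bond. Of a structure only the changing bonds, and which of them have an atom in common, decide on membership; 10 non-hydrogen atoms is the largest member's size.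

What is the starting molecule? It is an open chain with no ring drawn, running from C3 through C5 and C4 to C2, with N8 at its end. One molecule enters the step.

Which bonds change? H8 passes from N8 to C3: N8-H8 breaks and C3-H8 forms. C4-C2 breaks, and the molecule comes apart in two. C2-N8 rises to a double bond, C4-C5 rises to a double bond, and C5-C3 drops to a single bond.

What do the reacting atoms form at the saddle point? There H8, C3, C5, C4, C2 and N8 make a ring of six atoms.

What comes out? Two molecules result: the enol ether `C/[CH:4]=[C:5](/[CH3:3])OC`, whose C3 is now a methyl group, and isocyanic acid `[NH:8]=[C:2]=O`, with C2 bonded to oxygen and N8 alone.

Gas phase, electronic energies, barriers from the minimum at the reactant end of the path; the geometries come from B3LYP-D3(BJ)/def2-SVP.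

The barrier of this step: 47.8 kcal/mol at M06-2X/def2-TZVP; 47.5 kcal/mol at ωB97M-V/def2-TZVP; the move, -0.3 kcal/mol. The 62 steps of its class computed alike show +1.4 kcal/mol in the median for that change, eight of ten between -0.2 kcal/mol and +2.1 kcal/mol: this step lies under the lower end of that span. A median move of +1.4 kcal/mol is less than the scatter around it: the allowance counts for more than the median; for a next step of this class computed alike, add the class's median to its barrier at M06-2X/def2-TZVP and allow 1.6 kcal/mol either way for the barrier at ωB97M-V/def2-TZVP: the sum lay that near in eight of ten or more of the steps counted. This step's own two misses: 0.3 kcal/mol with nothing added, 1.7 kcal/mol with the median added (49.2 kcal/mol against 47.5 kcal/mol); the second is outside the allowance; here the barrier at M06-2X/def2-TZVP taken as it is lies nearer than the sum. This step is one of the 62 steps counted.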